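Question: follow the addition of the azide `CN=[N+]=[N-]` to the alkene `C=CC(N)=O` along its computed path, and say where the transition state lies and how high the barrier is.

Answer. At the reactant end the two molecules are still separate, and every bond is as drawn. With labels, the azide is `C[N:5]=[N+:3]=[N-:7]`. N5 carries the methyl group, N3 is the middle nitrogen with the formal positive charge, and N7 is the terminal nitrogen with the formal negative charge. The alkene is `NC(=O)[CH:6]=[CH2:9]`. C6 carries the amide group, and C9 is the methylene end.

The product is `C[N:5]1[N:3]=[N:7][C@H:6](C(N)=O)[CH2:9]1`, a ring of five atoms made up of N5, N3, N7, C6 and C9. Reading the two sides against each other gives the bonds that change. N5-C9 forms, and N7-C6 forms. C9-C6 drops to a single bond, and so does N5-N3. The methyl group on N5 and the amide group on C6 keep their places throughout. At the transition state the reacting atoms form a ring of five atoms, and the amide carbonyl group is s-cis to the reacting C9-C6 double bond.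

Four things are open. Does the path run through an intermediate? Where on it does the transition state lie? How high is the barrier? And how far has each of the two new bonds come at a given point of the path?

Two conventions are needed for the answers. On the bonds, bond orders are Wiberg bond orders in the IAO basis. On the energies, unless something else is named, an energy here is an electronic energy at B3LYP-D3(BJ)/def2-SVP in the gas phase, and a barrier is counted from the complex of the two partners.

As to the shape of the path, the path runs in one stage.

The place to begin is the opening of the stretch, with an eye on the two gaps that have to close, from N5 to C9 and from N7 to C6. In the calculation, 2% into the stretch of the path in which the bonds change, the electronic energy at B3LYP-D3(BJ)/def2-SVP in the gas phase stands at 7.8 kcal/mol above the complex of the two partners; N5-C9 is 2.50 Å long (bond order 0.07), N7-C6 is 2.68 Å long (0.04).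

The next thing to locate is the top of the profile. On the same scale, the transition state comes at 42% of the stretch of the path in which the bonds change. Judged by how far the bond changes have come, the transition state is early. The climb to this point is a barrier in electronic energy above the complex of the two partners at B3LYP-D3(BJ)/def2-SVP in the gas phase that comes to 17.3 kcal/mol. A second energy on the same geometry gives a barrier in electronic energy above the complex of the two partners at ωB97M-V/def2-TZVP//B3LYP-D3(BJ)/def2-SVP in the gas phase that comes to 20.1 kcal/mol.

How do the two new bonds stand against each other in their progress? For the bond at the methylene end, N5-C9 reaches half of its change at 49% of the stretch of the path in which the bonds change. For the bond at the carbon with the amide group, N7-C6 reaches half of its change at 57% of that stretch.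

What remains is the product end, where the five atoms are to be looked at as the ring of the product: again the two lengths, their bond orders, and the energy counted from the same zero. The computed path shows that 96% into the stretch of the path in which the bonds change, the electronic energy at B3LYP-D3(BJ)/def2-SVP in the gas phase stands at 14.8 kcal/mol below the complex of the two partners; N5-C9 is 1.50 Å long (bond order 0.94), N7-C6 is 1.65 Å long (0.88).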